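`O=[S:5]1(=O)[CH2:4][CH:7]=[CH:6][C@@H:3]1C1CC1>>O=[S:5]=O.C1CC1/[CH:3]=[CH:6]\[CH:7]=[CH2:4]`

`O=[S:5]1(=O)[CH2:4][CH:7]=[CH:6][C@@H:3]1c1cccc(F)c1>>O=[S:5]=O.Fc1cccc(/[CH:3]=[CH:6]\[CH:7]=[CH2:4])c1`

Read from left to right, both reactions drawn here are of one class: each is a cheletropic loss of sulfur dioxide from a 3-sulfolene to a diene.

The ring and the bond changes on it stay the same in the cyclopropyl member and the 3-fluorophenyl member. Each starting molecule is a five-membered cyclic sulfone: four ring carbons and one sulfur, with two oxygens on the sulfur. Going round the ring in both members, S5 is bonded to the methylene carbon C4, C4 to C7, C7 by a double bond to C6, C6 to C3, and C3 back to S5. Two bonds break, C4-S5 and C3-S5, and S5 leaves the ring with its two oxygens as sulfur dioxide. No bond forms between atoms that were apart. The four carbons stay in one chain: C7-C6 drops to a single bond, while C4-C7 and C6-C3 each rise to a double bond. C4 ends as the terminal methylene of the diene. The one change is the group on C3, an atom that loses its bond to S5. In the cyclopropyl member that group is a cyclopropyl ring joined through one of its carbons; in the 3-fluorophenyl member it is a phenyl ring carrying fluorine meta to C3. That group stays on C3 in the product diene.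

Electronic energy and the level B3LYP-D3(BJ)/def2-SVP apply to every barrier here; both media use one set of geometries, optimised in the gas phase; a gap is called only where it is larger than 1.0 kcal/mol; the zero of both barriers is the reactant at its lowest located minimum.

The barriers in the gas phase are 21.5 kcal/mol for the cyclopropyl member and 19.2 kcal/mol for the 3-fluorophenyl member: the 3-fluorophenyl member has the lower barrier, by 2.3 kcal/mol.

The cyclopropyl member comes to a barrier of 21.9 kcal/mol in a conductor-like polarizable continuum model of toluene, the 3-fluorophenyl member to one of 20.1 kcal/mol; the gap is 1.8 kcal/mol, and the lower barrier is the 3-fluorophenyl member's.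

The barriers move by +0.4 kcal/mol for the cyclopropyl member and by +0.9 kcal/mol for the 3-fluorophenyl member between the gas phase and the conductor-like model of toluene; the gap between the two, counted as the 3-fluorophenyl member's barrier less the cyclopropyl member's, changes from -2.3 kcal/mol to -1.8 kcal/mol, by 0.5 kcal/mol.

Over 397 counted pairs, made of 293 reactions of this class, the same change of medium moves a barrier by 0.6 kcal/mol in the median and a pair's gap by 0.4 kcal/mol, sizes without sign; eight of ten gaps move by 0.8 kcal/mol or less; among the 225 pairs with a called gap in the gas phase the order is the same in the conductor-like model of toluene for 197, the other way round for none and too close to call for 28; this pair is among those counted.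

For a further pair of this class, what the gap is in the gas phase serves as the estimate in the conductor-like model of toluene, and eight of ten stay within 0.8 kcal/mol of that; a single barrier moves further, though by less than twice as much: 0.6 kcal/mol in the median against 0.4 kcal/mol; what is counted is what the change of medium does to a pair's gap, not the error of the continuum model.

This pair's own move of the gap, 0.5 kcal/mol, lies within the 0.8 kcal/mol that covers eight cases of ten; the order of the two holds, with the 3-fluorophenyl member the lower in the gas phase as in the conductor-like model of toluene.

How often such an estimate holds was counted on some computed cases of the class; for further cases it may hold less often.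

B3LYP-D3(BJ)/def2-SVP puts the gas-phase barriers too low: on the same geometries ωB97M-V/def2-TZVP gives 36.0 kcal/mol for the cyclopropyl member and 34.7 kcal/mol for the 3-fluorophenyl member. In toluene, by the same solvent shifts as above, they become 36.4 kcal/mol for the cyclopropyl member and 35.6 kcal/mol for the 3-fluorophenyl member, so there the two barriers are too close to rank.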